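For the step `C[C:5]1=[C:7](CC#N)[CH2:8][S:9](=O)(=O)[CH2:2]1>>C[C:5]([C:7](CC#N)=[CH2:8])=[CH2:2].O=[S:9]=O`, which bonds change, and what barrier does the calculation give at two levels of theory? C8-S9 and C2-S9 have to break, C8-C7 and C5-C2 have to rise to double bonds, and C7-C5 has to drop to a single bond. As drawn, from left to right, this step is a cheletropic loss of sulfur dioxide from a 3-sulfolene to a diene.

The reactant `C[C:5]1=[C:7](CC#N)[CH2:8][S:9](=O)(=O)[CH2:2]1` is a five-membered ring of four carbons and one sulfur, running C5, C7, C8, S9, C2 and closing through the bond from C2 to C5. C5 and C7 are the ring carbons joined by the double bond. C5 bears a methyl group. C7 bears a cyanomethyl group, a methylene carbon linked to the cyano group, and that cyano group stays unchanged across the arrow. C8 and C2 are ring methylene carbons, each carrying two hydrogens and each bonded to S9, which therefore stands between them. S9 also carries two doubly bonded oxygens, and these appear on both sides of the arrow. The ring is unsymmetrical: C8-S9 lies at the methylene beside the carbon with the cyanomethyl group, and C2-S9 lies at the methylene beside the carbon with the methyl group. Both bonds that break end at S9, and the step forms no bond between atoms that were unbonded in the reactant.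

What is new on the right is the open-chain diene `[CH2:2]=[C:5](C)[C:7](=[CH2:8])CC#N`, with methylene ends at C2 and C8, beside a separate molecule of sulfur dioxide `O=[S:9]=O`, in which S9 now bears its two oxygens alone.

Electronic energies in the gas phase, barriers from the reactant at its lowest located minimum; both levels on geometries from B3LYP-D3(BJ)/def2-SVP. This step's barrier reads 32.7 kcal/mol at M06-2X/def2-TZVP and 34.8 kcal/mol at ωB97M-V/def2-TZVP, a move by +2.1 kcal/mol. In its class, 477 steps computed alike, the same change comes to +2.1 kcal/mol in the median and to between +1.7 kcal/mol and +2.7 kcal/mol in eight of ten: this step lies inside that span. For a next step of this class computed alike: add the class's median to the barrier at M06-2X/def2-TZVP and allow for 0.6 kcal/mol: so near the sum came to the barrier at ωB97M-V/def2-TZVP in eight of ten or more of these steps. On this step itself 32.7 kcal/mol with the median added gives 34.8 kcal/mol, 0.0 kcal/mol from the 34.8 kcal/mol at ωB97M-V/def2-TZVP: within that allowance.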